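Five reacting atoms form a ring in the step `COC[N:1]=[N+:2]=[N-:5].C[C:9](C)=[CH:8]C(=O)C(F)(F)F>>COC[N:1]1[N:2]=[N:5][C:9](C)(C)[C@@H:8]1C(=O)C(F)(F)F`: N1, N2 and N5 of the azide, C8 and C9 of the alkene. As drawn, from left to right, this step is a 1,3-dipolar cycloaddition of an azide to an alkene. In the azide as drawn, N1 carries the methoxymethyl group through its methylene carbon, N2 bears the positive formal charge and N5 the negative one, and N5 is the terminal atom of the chain. The alkene has two methyl groups on C9, while C8 bears one hydrogen and a carbonyl group whose other substituent is a trifluoromethyl group. Two bonds form, N1-C8 and N5-C9, and they close a five-membered ring of N1, N2, N5, C9 and C8. C8-C9 drops to a single bond, and N1-N2 drops to a single bond. In the drawn ring, N1 is bonded to N2, C8 and the methylene carbon of the side chain; C9 holds both methyl groups; C8 is a stereocentre, drawn as one configuration, and keeps the carbonyl group. The shape of the transition state is s-cis: the non-reacting carbonyl group on C8 has its oxygen on the same side of its bond to C8 as the double bond C8-C9.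

To follow the step along its path, two conventions come in. Here, unless something else is named, an energy here is an electronic energy at B3LYP-D3(BJ)/def2-SVP in the gas phase and a barrier is counted from the complex of the two partners. Further, the bond orders are of Wiberg's kind, in the IAO basis. The atoms to watch are N1 and C8, and N5 and C9. 26% into the stretch of the path in which the bonds change, the electronic energy at B3LYP-D3(BJ)/def2-SVP in the gas phase stands at 19.7 kcal/mol above the complex of the two partners; N1-C8 is 2.35 Å long (bond order 0.13), N5-C9 is 2.21 Å long (0.20). Where does the transition state lie? The transition state comes at 48% of the stretch of the path in which the bonds change. How high does the path climb there? The calculation gives a barrier of 24.1 kcal/mol in electronic energy above the complex of the two partners at B3LYP-D3(BJ)/def2-SVP in the gas phase. Beside it stands a barrier of 28.3 kcal/mol in electronic energy above the complex of the two partners at ωB97M-V/def2-TZVP//B3LYP-D3(BJ)/def2-SVP in the gas phase. How far have the bond changes come at that point? Judged by how far the bond changes have come at the transition state, 41% on average (under 40% early, over 60% late), the transition state is central; the per cent of the stretch says where it lies on the way, which is another measure. Which of the two new bonds has come further there? At the transition state, N1-C8 is less advanced than N5-C9. Do N1-C8 and N5-C9 change together or one after the other? Along the path N5-C9 changes before N1-C8. N5-C9 is half changed at 48% of the stretch of the path in which the bonds change; N1-C8 is half changed at 63% of that stretch. The path has a single stage. Again the atoms to watch are N1 and C8, and N5 and C9. 96% into the stretch of the path in which the bonds change, the electronic energy at B3LYP-D3(BJ)/def2-SVP in the gas phase stands at 3.2 kcal/mol above the complex of the two partners; N1-C8 is 1.62 Å long (bond order 0.86), N5-C9 is 1.51 Å long (0.93). At 96% of that stretch the path is not yet at its end: the energy there lies 14.2 kcal/mol above the minimum at the product end of the path. The step has a reaction energy of -11.0 kcal/mol in electronic energy between the minima at the two ends of the path at B3LYP-D3(BJ)/def2-SVP in the gas phase.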